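Reading the drawing `N#CC[C@@H:4]1[CH2:6][CH2:5][C:8]1=O`: C4 carries a cyanomethyl arm, a methylene with the cyano group at its end, plus one hydrogen, and it sits right next to the carbonyl carbon C8. C5 is the other neighbour of C8, a plain methylene. C6 is a plain methylene too, bonded to C4 and to C5. Going round the ring: C4, C6, C5, C8, back to C4. The molecule is a cyclic ketone with four carbons in its ring, and the cyanomethyl arm is its one substituent. The drawing also makes C4 a stereocentre.

The whole change, with labels: `N#CC[C@@H:4]1[CH2:6][CH2:5][C:8]1=O>>N#CC[CH:4]=[CH2:6].O=[C:8]=[CH2:5]`. The ring comes apart into two molecules. C5-C6 breaks and C4-C8 breaks; these two are opposite sides of the ring. C5-C8 rises to a double bond, and C6-C4 rises to a double bond. Both double bonds grow out of ring bonds already present, and each carbon keeps the hydrogens it has in the ring.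

Now the products. C8 and C5 end up in ketene, `[CH2:5]=[C:8]=O`: C8 still holds the oxygen, and C5 is the methylene end. C4 and C6 end up in `[CH2:6]=[CH:4]CC#N`, a terminal alkene: C6 is the methylene end, and C4 is the inner alkene carbon with its one hydrogen. The cyanomethyl arm stays on C4, so the cyano group lands in the alkene product, one methylene away from the double bond. The ketene carries no substituent. Neither product has a stereocentre.

As drawn, this reaction is a [2+2] cycloreversion of a cyclobutanone to a ketene and an alkene; a card of that class is counted over 32 such reactions that we have computed ourselves, each with a path that joins its two ends; all of them start from a 2-substituted cyclobutanone or a 3-substituted cyclobutanone. The level is ωB97M-V/def2-TZVP//B3LYP-D3(BJ)/def2-SVP in the gas phase, the energies are electronic, and a barrier counts from the minimum at the reactant end of the path. Eight of ten barriers of the card lie between 49.3 kcal/mol and 58.6 kcal/mol; the median is 55.2 kcal/mol. With each member left out in turn, the median of the others misses its barrier by 3.6 kcal/mol on the mean and comes within two kcal/mol for 41% of them. The card's estimate for this reaction, made without it, comes to 55.1 kcal/mol. Its calculated barrier is 57.1 kcal/mol. Among the card's barriers this one lies inside the span that holds eight of ten. At 2.0 kcal/mol too low, the estimate's miss is smaller than the card's mean error of 3.6 kcal/mol. At the saddle point, C5-C6 measures 2.46 Å to 2.65 Å in eight of ten of the card's reactions, 2.58 Å by the card's estimate and 2.49 Å in the calculation; C4-C8 measures 1.68 Å to 1.81 Å in eight of ten of the card's reactions, 1.73 Å by the card's estimate and 1.78 Å in the calculation. By how far its bonds have changed, this is a central transition state.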